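In `CS[C:6](=[S:5])[O:2][c:4]1ccc(-c2ccc(Br)cc2)cc1>>CS[C:6]([S:5][c:4]1ccc(-c2ccc(Br)cc2)cc1)=[O:2]`, the bond to be made is C4-S5 and the bond to be broken is C4-O2. As drawn, from left to right, this step is a 1,3 shift of an aryl group from oxygen to sulfur in O-aryl thiono compounds.

What is the reactant? In `CS[C:6](=[S:5])[O:2][c:4]1ccc(-c2ccc(Br)cc2)cc1`, the carbon C6 has three neighbours: S5 through a double bond, O2 through a single bond, and the sulfur of a methylthio group through a single bond. O2 has two single bonds, one to C6 and one to C4. Neither side of the reaction carries a formal charge.

What sits at the carbon that changes partner? C4 is a ring carbon of a benzene ring and has no hydrogen. Opposite C4 in that six-membered ring stands the link to a second benzene ring, and this second ring has a bromine atom opposite the link.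

How far apart are the two atoms that must become bonded? Three bonds separate C4 from S5 as drawn: C4-O2, O2-C6 and C6-S5.

What is new in the product? In `CS[C:6](=[O:2])[S:5][c:4]1ccc(-c2ccc(Br)cc2)cc1`, C4-S5 is the new bond, O2-C6 rises to a double bond and C6-S5 drops to a single bond. S5 now bears C6 and C4, and O2 bears C6 alone.

The geometries come from B3LYP-D3(BJ)/def2-SVP; the barriers, electronic energies in the gas phase, count from the reactant at its lowest located minimum. From B3LYP/def2-SVP to B3LYP-D3(BJ)/def2-SVP this step's barrier goes from 40.3 kcal/mol to 40.1 kcal/mol: by -0.2 kcal/mol. Computed alike, 253 steps of its class show a median move of -0.2 kcal/mol; eight of ten moves range from -0.5 kcal/mol to +0.3 kcal/mol: this step lies inside that span. At -0.2 kcal/mol the class's median move adds little, so the allowance matters most; on a next step computed alike the B3LYP/def2-SVP barrier and the class's median together estimate the barrier that B3LYP-D3(BJ)/def2-SVP would give, allowance 0.5 kcal/mol: in eight of ten cases or more a counted step stayed within the allowance. This step's own barriers, 40.3 kcal/mol at B3LYP/def2-SVP and 40.1 kcal/mol at B3LYP-D3(BJ)/def2-SVP, differ by 0.2 kcal/mol; adding the median gives 40.1 kcal/mol and leaves 0.0 kcal/mol: within the allowance. The 253 steps counted include this step.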